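`[Pd+:5]<-1(<-[P:1](C)(C)C)(<-[P:6](C)(C)C)(<-[CH2:2]=[CH:3]1C#N)[c:4]1c(ccc(c1)C1OCCN=1)OCCCCCc1onc(c1)C`

The organic partner is an aryl group bound through C4 to Pd5, and the same metal holds an alkene through C2 and C3, with a nitrile on C3. The ring carbon next to C4 bears an alkoxy oxygen, from which a chain of methylene groups runs to a methylisoxazole, and further round the aryl ring carries a dihydro-oxazole ring. Here is the step: `[Pd+:5]<-1(<-[P:1](C)(C)C)(<-[P:6](C)(C)C)(<-[CH2:2]=[CH:3]1C#N)[c:4]1c(ccc(c1)C1OCCN=1)OCCCCCc1onc(c1)C>>[Pd+:5]1(<-[c:4]2(c(OCCCCCc3onc(C)c3)ccc(C3OCCN=3)c2)[CH2:2][C@@H:3]1C#N)(<-[P:6](C)(C)C)<-[P:1](C)(C)C`. Arrows in the drawing mark atoms through which ligands lend electrons to the metal, and arrows from neighbouring carbons stand for one side-on hold. What happens here is the shift of an aryl carbon from cationic palladium to a bound alkene. The ligands of Pd5 at the start include two trimethylphosphine ligands. The neural network potential OrbMol v2 produced both geometries and energies. The system is a cation with one charge, treated without a counterion. Only this one step of the cycle was computed. As drawn, C4-C2 forms, Pd5-C2 breaks and Pd5-C4 loosens. On Pd5, C4 lies opposite P6 at the start and C3 opposite P1 at the end; forms with the ligands rearranged were left out. The alkene starts in the plane of the other ligands, so no turn from an upright form is in the barrier. At the end C4 still fills a site on Pd5, and the drawing gives this looser hold as an arrow.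

The forecaster had the structures, the type of step, the method and a remark on the start, and no number. The forecaster read the nitrile as making the alkene a poor donor but a good acceptor, which gave it only a moderate hold on the metal. It judged the electron-rich aryl, with its alkoxy group ortho to C4, ready to attack the unsubstituted end C2, leaving palladium on C3, where the nitrile stabilised the developing metal-carbon bond. That regiochemistry, in its view, brought the barrier below that of a plain alkene. It allowed a little strain from the ortho alkoxy group and the two phosphines, yet saw that the aryl ring could turn perpendicular to the plane and lead with its pi system. It placed the climb in the range it took as usual for aryl migration at a cationic centre. It pictured the saddle as a tight three-centre arrangement, with the aryl still held through its ipso carbon and Pd5-C4 stretching only a little. In the product it weighed a pi bond traded for a carbon-carbon sigma bond, and it counted the ipso contact from the arene as weak compensation for the lost coordination.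

Now to what the calculation found, starting with the energies and then going through the geometry atom by atom. OrbMol v2 was fitted to ωB97M-V/def2-TZVPD, and a small network trained at that level on like steps corrected the electronic energies. What does the climb cost? Counting starts at the starting form, with gas-phase electronic energy, unless said otherwise. The step takes a climb of 3.4 kcal/mol in electronic energy to the saddle point. The barrier comes from one initial conformer. On the barrier in electronic energy the forecaster gave 14.0 kcal/mol, which is 10.6 kcal/mol too high. The same saddle point carries 3.2 kcal/mol as the free energy of activation at 298 K and one atmosphere (Grimme's treatment of low modes). The thermal terms come from the uncorrected potential. Where does the step end? The step ends 23.1 kcal/mol below its start in electronic energy. The guess for the end minus the start in electronic energy, -12.0 kcal/mol, lay 11.1 kcal/mol too high. In free energy at 298 K the end lies at -21.2 kcal/mol against the start. The end form then faces a return barrier of 26.5 kcal/mol in electronic energy.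

How far has the new bond come at the saddle point? At the saddle point C4-C2 reads 2.08 Å; it is 2.58 Å in the first minimum and 1.52 Å in the second minimum. On C4-C2 in the transition state the forecaster gave 2.02 Å, which is 0.06 Å too short. And what happens to the aryl carbon on the metal? Pd5-C4 runs from 2.06 Å in the first minimum to 2.13 Å at the saddle. For Pd5-C4 at the transition state the guess, 2.13 Å, equals what was computed. What of the alkene carbons? Pd5-C2 moves from 2.40 Å in the first minimum to 2.38 Å at the transition state and to 2.75 Å in the second minimum. Pd5-C3 goes from 2.15 Å in the transition structure to 2.08 Å in the second minimum. C3-C2 passes from 1.36 Å through 1.42 Å in the transition structure to 1.52 Å. The last question concerns the phosphines: how do they sit around the metal through the step? Pd5-P6 moves from 2.41 Å in the first minimum to 2.33 Å at the saddle point and to 2.26 Å in the second minimum. Pd5-P1 passes from 2.29 Å in the first minimum to 2.32 Å in the transition structure and to 2.41 Å in the second minimum. The angle P6-Pd5-P1 is 95° in the first minimum, 95° in the transition structure and 97° in the second minimum.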